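Let us start with what sits on the reacting atoms in `CC(=O)[N-:7]/[N+:6](C)=[N:4]/C.C[C:2](C)=[CH2:9]>>CC(=O)[N:7]1[N:6](C)[N:4](C)[C:2](C)(C)[CH2:9]1`. N7 carries the acetyl group and the formal negative charge. N4 carries a methyl group, and the central N6 carries a methyl group and the formal positive charge. On the alkene, C2 bears two methyl groups and C9 is a bare methylene end.

As drawn, from left to right, this step is a 1,3-dipolar cycloaddition of an azimine to an alkene.

Two bonds form, N4-C2 and N7-C9. The product is a neutral five-membered ring with three nitrogens in a row.

From these structures one would expect the dipole to be high in energy and reactive, since its central nitrogen would carry a positive charge with no strong stabilization. The forecaster reasoned that this should keep the barrier on the low side. It expected a slight extra cost from bonding to C2, since that carbon would become fully substituted. For the overall change, the forecaster reasoned that two pi bonds would be traded for two new sigma bonds, and that the charge-separated dipole would be quenched into a neutral ring. It expected the lost acetyl conjugation and the two weak nitrogen-nitrogen single bonds to take back some of that gain. The forecaster concluded that the step would still be strongly exothermic.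

Now we can put energies on the board. Energies are given in electronic energy at ωB97M-V/def2-TZVP//B3LYP-D3(BJ)/def2-SVP in the gas phase, unless something else is named, and a barrier is counted from the separated molecules. For the climb to the saddle point, the calculation gives a 14.6 kcal/mol barrier in electronic energy above the separated molecules at ωB97M-V/def2-TZVP//B3LYP-D3(BJ)/def2-SVP in the gas phase. The blind forecast of 16.0 kcal/mol for the barrier in electronic energy above the separated molecules at ωB97M-V/def2-TZVP//B3LYP-D3(BJ)/def2-SVP in the gas phase lies 1.4 kcal/mol over the calculated value and counts as a hit.

Let us walk through the kinds of energy. With zero-point energy included, we reach a 16.2 kcal/mol barrier in electronic energy with zero-point energy above the separated molecules at ωB97M-V/def2-TZVP//B3LYP-D3(BJ)/def2-SVP in the gas phase. The enthalpy of activation is the enthalpy of the saddle point minus that of the starting molecules, with zero-point and thermal motion included. In enthalpy we write down a 15.4 kcal/mol barrier in enthalpy above the separated molecules at ωB97M-V/def2-TZVP//B3LYP-D3(BJ)/def2-SVP in the gas phase. Free energy in the harmonic treatment brings us to a 29.8 kcal/mol barrier in free energy (harmonic, 1 atm) above the separated molecules at ωB97M-V/def2-TZVP//B3LYP-D3(BJ)/def2-SVP in the gas phase. Changing the treatment of the low modes gives a 29.8 kcal/mol barrier in free energy (low modes after Grimme, 1 atm) above the separated molecules at ωB97M-V/def2-TZVP//B3LYP-D3(BJ)/def2-SVP in the gas phase. The standard state comes next, with a 27.9 kcal/mol barrier in free energy (harmonic, 1 M) above the separated molecules at ωB97M-V/def2-TZVP//B3LYP-D3(BJ)/def2-SVP in the gas phase. Both changes at once give a 27.9 kcal/mol barrier in free energy (low modes after Grimme, 1 M) above the separated molecules at ωB97M-V/def2-TZVP//B3LYP-D3(BJ)/def2-SVP in the gas phase.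

Now we keep the geometries and change the method. Keeping the structures of the saddle point and of the minima on both sides as B3LYP-D3(BJ)/def2-SVP gave them, the barrier in electronic energy above the separated molecules in the gas phase is 8.1 kcal/mol at B3LYP-D3(BJ)/def2-SVP, 10.2 kcal/mol at M06-2X/6-31G(d), 15.4 kcal/mol at M06-2X/def2-TZVP, 10.3 kcal/mol at ωB97X-D/def2-SVP and 14.6 kcal/mol at ωB97M-V/def2-TZVP. We take each shift against the level that made the geometry. First, in electronic energy in the gas phase, the change from B3LYP-D3(BJ)/def2-SVP to M06-2X/6-31G(d)//B3LYP-D3(BJ)/def2-SVP raises the barrier, counted from the separated molecules, by 2.1 kcal/mol. Next, in electronic energy in the gas phase, the change from B3LYP-D3(BJ)/def2-SVP to ωB97X-D/def2-SVP//B3LYP-D3(BJ)/def2-SVP raises the barrier, counted from the separated molecules, by 2.2 kcal/mol. Then, in electronic energy in the gas phase, the change from B3LYP-D3(BJ)/def2-SVP to M06-2X/def2-TZVP//B3LYP-D3(BJ)/def2-SVP raises the barrier, counted from the separated molecules, by 7.3 kcal/mol.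

Solvent goes on the board last. For acetonitrile, going from the gas phase to a conductor-like polarizable continuum model of acetonitrile at B3LYP-D3(BJ)/def2-SVP, in electronic energy, raises the barrier, counted from the separated molecules, by 2.4 kcal/mol. With the second model, going from the gas phase to the SMD (solvation model based on density) continuum model of acetonitrile at B3LYP-D3(BJ)/def2-SVP, in electronic energy, raises the barrier, counted from the separated molecules, by 2.0 kcal/mol. For toluene, going from the gas phase to a conductor-like polarizable continuum model of toluene at B3LYP-D3(BJ)/def2-SVP, in electronic energy, raises the barrier, counted from the separated molecules, by 1.4 kcal/mol. Finally, going from the gas phase to the SMD (solvation model based on density) continuum model of toluene at B3LYP-D3(BJ)/def2-SVP, in electronic energy, moves the barrier, counted from the separated molecules, by 0.5 kcal/mol, which counts as about the same.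

Where does the step lead? The geometry's own level gives a reaction energy of -24.2 kcal/mol in electronic energy between the minima at the two ends of the path at B3LYP-D3(BJ)/def2-SVP in the gas phase. The path also carries a reaction energy of -29.0 kcal/mol in electronic energy between the minima at the two ends of the path at ωB97M-V/def2-TZVP//B3LYP-D3(BJ)/def2-SVP in the gas phase. We also have a reaction energy of -42.1 kcal/mol in electronic energy between the separate, relaxed molecules of the two sides at ωB97M-V/def2-TZVP//B3LYP-D3(BJ)/def2-SVP in the gas phase. The blind forecast of -38.0 kcal/mol for the reaction energy in electronic energy between the separate, relaxed molecules of the two sides at ωB97M-V/def2-TZVP//B3LYP-D3(BJ)/def2-SVP in the gas phase lies 4.1 kcal/mol over the calculated value.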